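For the step `C[CH:2]=[O:9].C[CH2:7][NH:1]O>>C/[CH:7]=[N:1]\O.C[CH2:2][OH:9]`, how high is the barrier, and what is to be allowed for on a next step of its class? A class here gathers steps in which the same bonds change; in this step a carbon-hydrogen bond forms, a hydrogen-oxygen bond forms, a carbon-hydrogen bond breaks, a hydrogen-nitrogen bond breaks, a carbon-nitrogen single bond becomes a double bond and a carbon-oxygen double bond becomes a single bond; its fellow members are steps that start from two molecules, from a public data set, recomputed here. For the class it counts which bonds change and which of them share an atom, nothing else in the molecules; no member has more than 9 non-hydrogen atoms.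

The bonds to be made are C2-H7 and O9-H1, and the bonds to be broken are H7-C7 and H1-N1. The first molecule is ethanal: C2 is its carbonyl carbon, bearing a methyl group and one hydrogen, and O9 is its carbonyl oxygen, bonded to C2 alone. The second molecule is the hydroxylamine with an ethyl group on nitrogen: C7 is the methylene carbon of that ethyl group, bearing a methyl group, H7 and a second hydrogen, and N1 bears C7, a hydroxyl group and H1. In the same step C2-O9 drops to a single bond and C7-N1 rises to a double bond. At the saddle point the reacting atoms form a ring of six atoms, running C2, H7, C7, N1, H1, O9. The products are the oxime of ethanal, where C7 now bears the methyl group and one hydrogen and N1 the hydroxyl group, and ethanol, where C2 bears the former H7 and O9 bears the former H1.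

Gas phase, electronic energies, barriers from the separated molecules; the geometries come from B3LYP-D3(BJ)/def2-SVP. This step's barrier reads 33.3 kcal/mol at M06-2X/def2-TZVP and 35.0 kcal/mol at ωB97M-V/def2-TZVP, a move by +1.7 kcal/mol. Its class, 47 steps computed alike, has a median of +1.3 kcal/mol for that change, with eight of ten from +0.7 kcal/mol to +2.2 kcal/mol: this step lies inside that span. What carries over to a next step computed alike is the barrier at M06-2X/def2-TZVP plus the class's median, with an allowance of 0.9 kcal/mol, as an estimate of the barrier at ωB97M-V/def2-TZVP: in the class itself that held for eight of ten or more of the steps. This step's own barriers, 33.3 kcal/mol at M06-2X/def2-TZVP and 35.0 kcal/mol at ωB97M-V/def2-TZVP, differ by 1.7 kcal/mol; with the median added the sum reads 34.6 kcal/mol and misses by 0.4 kcal/mol: within the allowance. This step is one of the 47 steps counted.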